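`CC(C)(C)[C-:9]([CH:3]=[CH2:4])[N+:1](C)=[CH2:2]>>CC(C)(C)[C:9]1=[CH:3][CH2:4][CH2:2][N:1]1C`

`C[N+:1]([C-:9](c1ccccc1F)[CH:3]=[CH2:4])=[CH2:2]>>C[N:1]1[C:9](c2ccccc2F)=[CH:3][CH2:4][CH2:2]1`

Read from left to right, both reactions drawn here are of one class: each is a 1,5-electrocyclisation of a C-vinyl azomethine ylide.

In the tert-butyl member and the 2-fluorophenyl member alike, the reactant holds the same chain of five atoms: the methylene end C4, then C3, C9, N1 and the methylene end C2. C3 and C4 make up the vinyl group on C9. N1 carries a methyl group and a formal positive charge and is joined to C2 by a double bond, while C9 carries a formal negative charge. In each reaction one new bond forms, C2-C4, between the two ends of the chain, and no bond breaks as drawn. N1-C2 drops to a single bond, C3-C4 drops to a single bond, and C9-C3 rises to a double bond. The one group that is changed is the substituent on C9: a tert-butyl group in the tert-butyl member, and in the 2-fluorophenyl member a 2-fluorophenyl group, whose fluorine stands on the ring carbon next to the one bonded to C9. C9 is the central atom of the chain, two bonds away from each of C2 and C4, and is an end of C9-C3. Each product is a neutral five-membered ring of N1, C2, C4, C3 and C9 that keeps the changed group on C9.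

No lower barrier is named where the two lie within 1.0 kcal/mol; all barriers here come from one level, B3LYP-D3(BJ)/def2-SVP, in the gas phase; one set of geometries, from B3LYP-D3(BJ)/def2-SVP, serves both kinds of energy, and the harmonic frequencies come from there too; both members' barriers are counted from the reactant at its lowest located minimum; to get the zero-point-corrected energy, the harmonic vibrations' zero-point energy is added to the electronic energy.

The barriers in electronic energy are 6.3 kcal/mol for the tert-butyl member and 12.0 kcal/mol for the 2-fluorophenyl member; the gap is 5.7 kcal/mol, and the lower barrier is the tert-butyl member's.

In the zero-point-corrected energy the barrier is 6.2 kcal/mol for the tert-butyl member and 11.8 kcal/mol for the 2-fluorophenyl member; between the two lies a gap of 5.6 kcal/mol, the tert-butyl member being the lower.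

The barriers move by -0.1 kcal/mol for the tert-butyl member and by -0.2 kcal/mol for the 2-fluorophenyl member between electronic energy and the zero-point-corrected energy; the gap, the 2-fluorophenyl member's barrier less the tert-butyl member's, goes from +5.7 kcal/mol to +5.6 kcal/mol: a move of 0.1 kcal/mol.

Taking the counted pairs of the class together, 123 pairs of 79 reactions, a single barrier moves by a median of 0.2 kcal/mol, the gap of a pair by a median of 0.1 kcal/mol, signs left aside; eight of ten gaps stay within 0.3 kcal/mol; the order that is called in electronic energy, in 61 pairs, stands in the zero-point-corrected energy in 61, is turned round in none and is too close to call in none; the count takes in this pair too.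

With a further pair of the class in view, carry the gap over from electronic energy to the zero-point-corrected energy unchanged and allow 0.3 kcal/mol, which covers eight cases of ten; the barriers themselves move at least twice as far: 0.2 kcal/mol in the median against 0.1 kcal/mol; none of these numbers says how accurate the harmonic treatment is.

Worked on this pair: a move of 0.1 kcal/mol, within the allowance of 0.3 kcal/mol; the order of the two holds, with the tert-butyl member the lower in electronic energy as in the zero-point-corrected energy.

How often such an estimate holds was counted on some computed cases of the class; for further cases it may hold less often.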